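`C/[CH:7]=[CH:3]/[CH2:8][B-:1](F)(F)[N+:5](C1CC1)=[CH2:4]>>C[C@H:7]([CH2:4][N:5](C1CC1)[B:1](F)F)[CH:3]=[CH2:8]`

`COC(OC)[N+:5](=[CH2:4])[B-:1](F)(F)[CH2:8]/[CH:3]=[CH:7]/C>>COC(OC)[N:5]([CH2:4][C@@H:7](C)[CH:3]=[CH2:8])[B:1](F)F`

One class holds both reactions shown: taken from left to right as drawn, either one is a transfer of the allyl group from boron to the imine carbon within the adduct of an allylborane with an imine, over a ring of six, giving an aminoborane.

The cyclopropyl member and the dimethoxymethyl member share one reacting skeleton, marked by the same labels in both. On the left-hand side of each stands a single molecule with a positive formal charge on N5 and a negative one on B1. N5 is bonded to B1 and double-bonded to the methylene carbon C4. B1 carries two fluorines and a four-carbon chain attached through C8. In that chain, C3 is double-bonded to C7, and C7 bears the terminal methyl group. On the right-hand side of each stands an aminoborane without formal charges. The new bond is C7-C4, and C8-B1 is lost. C3-C8 rises to a double bond, while C7-C3 and N5-C4 each drop to a single bond. C7 is now a stereocentre. The one change from member to member is the group on N5: a cyclopropyl ring, attached through one ring carbon, in the cyclopropyl member, and a carbon bearing two methoxy groups and one hydrogen in the dimethoxymethyl member. On both sides of each reaction this group stands directly on N5, itself one of the atoms whose bonds change.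

In the solvent model no structure is relaxed again: reactants and products stand as optimised in the gas phase; which member has the lower, that is the more negative, reaction energy is said only for differences above 1.0 kcal/mol; for both members the reaction energy is taken between the reactant and the product, each at its lowest located minimum, right-hand side less left-hand side; the reaction energies compared are electronic ones, from the single level B3LYP-D3(BJ)/def2-SVP. For the reaction energy in the gas phase the calculation returns -23.2 kcal/mol for the cyclopropyl member and -26.1 kcal/mol for the dimethoxymethyl member; the dimethoxymethyl member's reaction energy is the lower of the two, by 2.9 kcal/mol. Taken in a conductor-like polarizable continuum model of acetonitrile, the reaction energy is -17.3 kcal/mol in the cyclopropyl member's case and -22.1 kcal/mol in the dimethoxymethyl member's; the two differ by 4.8 kcal/mol, with the dimethoxymethyl member the lower. The difference, the dimethoxymethyl member's reaction energy less the cyclopropyl member's, is itself a reaction energy: that of a formal exchange, the dimethoxymethyl member's reaction run forwards and the cyclopropyl member's run backwards. As the medium changes, the cyclopropyl member's reaction energy shifts by +5.9 kcal/mol, the dimethoxymethyl member's by +4.0 kcal/mol: the difference goes from -2.9 kcal/mol to -4.8 kcal/mol, a change of 1.9 kcal/mol. In this class, where 182 pairs of 134 reactions are counted, one reaction energy shifts by 5.5 kcal/mol and a pair's difference by 0.6 kcal/mol (median sizes); in eight pairs out of ten the difference changes by 1.2 kcal/mol at most; a lower member is named in the gas phase in 102 pairs; in the conductor-like model of acetonitrile that member stays lower in 86, gives way in none, and the call is too close in 16; the pairs counted for the class include this pair. If a further pair from the class is to be judged, take the difference in the conductor-like model of acetonitrile to be its value in the gas phase: within 1.2 kcal/mol of that value eight times out of ten; in 86 of the 102 ranked pairs the lower member stays the same; for a single reaction energy the median shift is 5.5 kcal/mol: at least twice a difference's 0.6 kcal/mol; agreement between the two settings is counted; the accuracy of the continuum model is a separate matter. This pair's own difference changes by 1.9 kcal/mol between the two settings, outside the rule's 1.2 kcal/mol; in the gas phase as in the conductor-like model of acetonitrile, the lower reaction energy belongs to the dimethoxymethyl member.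

How often such an estimate holds was counted on some computed cases of the class; for further cases it may hold less often.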